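Note to self, groups at the reacting atoms, read off the drawing: in `CC(C)[N:2]=[N+:5]=[N-:7].C[C:9]#[CH:6]>>CC(C)[n:2]1[n:5][n:7][c:9](C)[cH:6]1` an isopropyl group sits on N2 of the azide, a methyl group on C9 of the alkyne, and a hydrogen on C6. The step drawn here, read from left to right, is a 1,3-dipolar cycloaddition of an azide to an alkyne. The azide is a chain of three nitrogens, N2, N5 and N7, with the positive formal charge on N5 and the negative one on N7. The alkyne is propyne, and C6-C9 is its triple bond. Two new bonds are drawn: N2-C6 forms between the substituted end of the azide and the hydrogen-bearing alkyne carbon, and N7-C9 forms between the free end of the azide and the methyl-bearing carbon. The product is the five-membered ring `Cc1cn(C(C)C)nn1`, a triazole that carries no formal charges. Nothing was optimised in a solvent model: the gas-phase geometries are kept, and the energy in such a model is computed on them as they are; barriers are told in electronic energy, at B3LYP-D3(BJ)/def2-SVP; as its zero a barrier has the separated molecules. This step's barrier stands at 15.2 kcal/mol in the gas phase and at 16.4 kcal/mol in a conductor-like polarizable continuum model of toluene, and the shift is +1.2 kcal/mol. Among the steps counted for the class, 486 in all, this change of medium moves the barrier by +1.1 kcal/mol in the median; +0.6 kcal/mol to +1.7 kcal/mol covers eight of ten steps; this step, itself counted, lies within that span. For a further step that belongs to this class, its barrier in the gas phase plus 1.1 kcal/mol stands for the one in the conductor-like model of toluene; the margin that goes with the estimate is 0.6 kcal/mol (so far does the span reach from its median); the margin is on the shift alone, not on how true the continuum model is; with 0.6 kcal/mol of margin on 1.1 kcal/mol, eight cases of ten share the sign of the shift, while its size runs from +0.6 kcal/mol to +1.7 kcal/mol. This step's barrier by the rule is 15.2 kcal/mol plus 1.1 kcal/mol, which is 16.3 kcal/mol; computed in the conductor-like model of toluene, the barrier is 16.4 kcal/mol; the gap, 0.1 kcal/mol, lies inside the margin; with nothing added the gap would be 1.2 kcal/mol.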